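In `CC[C:9]1=[CH:6][CH:8]=[CH:7][C@@H:2]1[B:3](C)C>>CC[C@@:9]1([B:3](C)C)[CH:6]=[CH:8][CH:7]=[CH:2]1` the left side has the dimethylboryl group on C2, a ring carbon that also bears one hydrogen, and the neighbouring ring carbon C9 bears the ethyl group. On the right side, boron and the ethyl group share C9, and C2 keeps its hydrogen. The step drawn here, read from left to right, is a [1,5]-sigmatropic shift of a boryl group around a cyclopentadiene ring. The bond B3-C9 forms and B3-C2 breaks. Around the ring, C9-C6 and C8-C7 each drop to a single bond, while C2-C7 and C6-C8 each rise to a double bond.

A chemist with only this drawing has two things to estimate: the height of the climb and the position of the product. The forecaster reasoned that the empty orbital on boron would reach into the ring's double bonds at the saddle point. That should make the shift easier than one of hydrogen or carbon. The ethyl group on the receiving carbon should add some cost to the climb. For the product, the forecaster reasoned that the ring's double bonds would lose the ethyl group as a substituent. It also expected a cost from putting boron and the ethyl group on one carbon. The product should therefore lie above the reactant.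

Now for the numbers. What follows is electronic energy at ωB97M-V/def2-TZVP on geometries from B3LYP-D3(BJ)/def2-SVP in the gas phase wherever nothing else is named, with each barrier counted from the reactant at its lowest located minimum. The calculation gives a barrier in electronic energy above the reactant at its lowest located minimum at ωB97M-V/def2-TZVP//B3LYP-D3(BJ)/def2-SVP in the gas phase that comes to 6.6 kcal/mol. On the height of the climb, the blind forecast of 13.0 kcal/mol for the barrier in electronic energy above the reactant at its lowest located minimum at ωB97M-V/def2-TZVP//B3LYP-D3(BJ)/def2-SVP in the gas phase was 6.4 kcal/mol too high.

The same saddle point can be quoted in other kinds of energy. With zero-point energy counted, the step has a barrier in electronic energy with zero-point energy above the reactant at its lowest located minimum at ωB97M-V/def2-TZVP//B3LYP-D3(BJ)/def2-SVP in the gas phase that comes to 6.5 kcal/mol. Next comes a barrier in enthalpy above the reactant at its lowest located minimum at ωB97M-V/def2-TZVP//B3LYP-D3(BJ)/def2-SVP in the gas phase that comes to 6.0 kcal/mol.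

The free energy of activation is the gap in free energy between the saddle point and the starting minimum, the quantity that sets the rate of a step. The harmonic treatment yields a barrier in free energy (harmonic, 1 atm) above the reactant at its lowest located minimum at ωB97M-V/def2-TZVP//B3LYP-D3(BJ)/def2-SVP in the gas phase that comes to 7.6 kcal/mol. Treating the low modes after Grimme yields a barrier in free energy (low modes after Grimme, 1 atm) above the reactant at its lowest located minimum at ωB97M-V/def2-TZVP//B3LYP-D3(BJ)/def2-SVP in the gas phase that comes to 7.2 kcal/mol. With the standard state changed, the harmonic treatment gives a barrier in free energy (harmonic, 1 M) above the reactant at its lowest located minimum at ωB97M-V/def2-TZVP//B3LYP-D3(BJ)/def2-SVP in the gas phase that comes to 7.6 kcal/mol, and the Grimme treatment gives a barrier in free energy (low modes after Grimme, 1 M) above the reactant at its lowest located minimum at ωB97M-V/def2-TZVP//B3LYP-D3(BJ)/def2-SVP in the gas phase that comes to 7.2 kcal/mol.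

The count can also begin somewhere else. The path has a minimum of its own at the reactant end. Taken from there, the step shows a barrier in electronic energy above the minimum at the reactant end of the path at ωB97M-V/def2-TZVP//B3LYP-D3(BJ)/def2-SVP in the gas phase that comes to 5.9 kcal/mol.

That leaves where the step leads. The shift has a reaction energy in electronic energy between the minima at the two ends of the path at ωB97M-V/def2-TZVP//B3LYP-D3(BJ)/def2-SVP in the gas phase that comes to 2.8 kcal/mol. It also has a reaction energy in electronic energy between the minima at the two ends of the path at B3LYP-D3(BJ)/def2-SVP in the gas phase that comes to 3.4 kcal/mol. The step further shows a reaction energy in electronic energy between the separate, relaxed molecules of the two sides at ωB97M-V/def2-TZVP//B3LYP-D3(BJ)/def2-SVP in the gas phase that comes to 3.6 kcal/mol. As for the end point, the blind forecast of 3.0 kcal/mol for the reaction energy in electronic energy between the separate, relaxed molecules of the two sides at ωB97M-V/def2-TZVP//B3LYP-D3(BJ)/def2-SVP in the gas phase was 0.6 kcal/mol too low, which counts as a hit.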